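Look at the groups on the reacting atoms in this reaction: `C/[N:8]=[N+:7](\C)[N-:2]C.c1coc([C:3]#[CH:4])c1>>C[N:8]1[N:7](C)[N:2](C)[C:3](c2ccco2)=[CH:4]1`. The step drawn here, read from left to right, is a 1,3-dipolar cycloaddition of an azimine to an alkyne. What do you find on the left side? One molecule is an open chain of three nitrogens, N8, N7 and N2, and each of them bears a methyl group. N8 is doubly bonded to N7, N7 carries the formal positive charge, and N2 carries the formal negative charge. The other molecule has its triple bond between C3 and C4. C3 bears a furan ring, attached through the ring carbon next to the oxygen, and C4 bears a hydrogen. Which atoms are the ends that react? You read them off the labels: N8 and N2 are the ends of the chain, and C4 and C3 are the ends of the triple bond. What stands on the right side? One molecule, a ring of five atoms with no formal charges. Two bonds are new there: N8-C4, to the carbon with the hydrogen, and N2-C3, to the carbon with the furan ring. And what is gone? No bond is lost outright, but two multiple bonds give up part of their drawn order. N8-N7 drops to a single bond. C4-C3, triple on the left, is double on the right. Energies, geometries and harmonic frequencies alike come from B3LYP-D3(BJ)/def2-SVP, gas phase; in this class two molecules become one; for both reaction energies the reactant side's energy is taken off the product side's: a difference between the separate, relaxed molecules of the two sides. The correction of this step is +3.9 kcal/mol: its reaction energy is -56.4 kcal/mol in electronic energy and -52.5 kcal/mol with zero-point energy. Every vibration keeps some energy even at absolute zero, its zero-point energy; two molecules end as one, so free motion has turned into further vibrations, and the product side holds more zero-point energy. Leaving the class aside and counting all 22,029 computed steps in which two molecules become one, none larger than 28 non-hydrogen atoms, the corrections centre on a median of +4.5 kcal/mol, with four in five between +3.4 kcal/mol and +5.6 kcal/mol; so a step of no known class is estimated by its electronic reaction energy plus 4.5 kcal/mol, with 1.1 kcal/mol as the margin. That count is mostly of cycloadditions, though, and a whole class of any kind can lie outside its margin. Counting this class alone, 413 steps give a median correction of +4.1 kcal/mol, four in five between +3.6 kcal/mol and +4.5 kcal/mol; this step lies inside that range. On a further step of the class the estimate of the reaction energy with zero-point energy is its electronic reaction energy plus 4.1 kcal/mol, give or take 0.5 kcal/mol (how far that range reaches from its median); the margins told here describe the correction's spread, not the reaction energy's accuracy. This step by the coarser rule: -51.9 kcal/mol, against -52.5 kcal/mol from the calculation, a gap of 0.6 kcal/mol, inside that rule's margin of 1.1 kcal/mol. By the class's median, -56.4 kcal/mol plus 4.1 kcal/mol, the estimate for this step is -52.3 kcal/mol: a gap of 0.2 kcal/mol to the computed -52.5 kcal/mol, inside the class's margin of 0.5 kcal/mol; here the class's rule comes nearer.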